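The bonds that have to change in `C[C:7](=[O:3])[N:6](C1CC1)[SiH3:9]>>C/[C:7]([O:3][SiH3:9])=[N:6]\C1CC1` are Si9-O3, which forms, and Si9-N6, which breaks. The discussion here concerns a single computed path for this one molecule. In the reactant N6 carries three groups: the silyl group with Si9, a cyclopropyl ring and the carbonyl carbon C7. C7 also bears a methyl group and is doubly bonded to O3. In the product Si9 is bonded to O3, which is singly bonded to C7, while N6 keeps its cyclopropyl ring and is doubly bonded to C7. Read from the drawings, N6-C7 rises to a double bond and C7-O3 drops to a single bond. Si9 thus has to pass from one end of the three-atom chain N6, C7, O3 to the other. C7 stays bonded to both N6 and O3 on both sides of the drawing. The cyclopropyl ring and the methyl group on C7 are drawn alike on both sides.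

The step drawn here, read from left to right, is a 1,3-shift of a silyl group from nitrogen to oxygen.

The path is followed here from the reactant end onward. The level is B3LYP-D3(BJ)/def2-SVP in the gas phase and the energies are given in electronic energy, unless something else is named; a barrier is counted from the minimum at the reactant end of the path. Bond orders are Wiberg bond orders in the IAO basis. The contacts to read along the path are those of Si9 with O3 and with N6. At 25% of the stretch of the path in which the bonds change the electronic energy at B3LYP-D3(BJ)/def2-SVP in the gas phase is 7.6 kcal/mol above the minimum at the reactant end of the path, with Si9-O3 at 2.06 Å (bond order 0.29), Si9-N6 at 1.91 Å (0.64).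

Where does the transition state lie? The transition state comes at 42% of the stretch of the path in which the bonds change. How high is the barrier? The calculation gives a barrier in electronic energy above the minimum at the reactant end of the path at B3LYP-D3(BJ)/def2-SVP in the gas phase that comes to 11.1 kcal/mol. Beside it stands a barrier in electronic energy above the minimum at the reactant end of the path at ωB97M-V/def2-TZVP//B3LYP-D3(BJ)/def2-SVP in the gas phase that comes to 9.3 kcal/mol. As a pair, how far have Si9-O3 and Si9-N6 changed at the transition state? The two forming and breaking bonds have made 50% of their change in bond order at the transition state, on average: by that measure (under 40% early, over 60% late) it is central; where it lies on the way, in per cent of the stretch, is another measure. Along the path the bonds change in one stage.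

Si9 remains the atom to follow beyond the transition state, with O3 and N6 as its two partners. At 76% of the stretch of the path in which the bonds change the electronic energy at B3LYP-D3(BJ)/def2-SVP in the gas phase is 4.9 kcal/mol above the minimum at the reactant end of the path, with Si9-O3 at 1.76 Å (bond order 0.67), Si9-N6 at 2.35 Å (0.20). At 76% of that stretch the path is not yet at its end: the energy there lies 4.1 kcal/mol above the minimum at the product end of the path. The calculation puts the step at a reaction energy of 0.8 kcal/mol in electronic energy between the minima at the two ends of the path at B3LYP-D3(BJ)/def2-SVP in the gas phase.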